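`ON[C:1](C[CH2:8][CH2:5][NH2:4])=[O:2]`

Six atoms make up the ring in which the bonds change at the saddle point: C1, O2, H4, N4, C5 and C8. Written out with labels, the step is `ON[C:1](C[CH2:8][CH2:5][NH2:4])=[O:2]>>ON[C:1]1([OH:2])C[CH2:8]1.[NH:4]=[CH2:5]`.

Reading it off the drawn structures. The reactant `[NH2:4][CH2:5][CH2:8]C[C:1](=[O:2])NO` is an open chain with the amine nitrogen N4 at one end and the carbonyl carbon C1 at the other. H4 sits on N4. In the products the former H4 sits on O2, so N4-H4 breaks and O2-H4 forms. C5-C8 breaks, which cuts the chain and releases N4 and C5 as the imine `[CH2:5]=[NH:4]`; C5-N4 rises to a double bond there. C8 then bonds to the carbonyl carbon: C8-C1 forms. C1-O2 drops to a single bond, and O2 ends as a hydroxyl oxygen. C1, C8 and the unlabelled methylene carbon between them make the three-membered ring of `ONC1(O)CC1`. By my count two bonds form and two break in the same step.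

The saddle point and the minima on both sides of it were optimised at B3LYP-D3(BJ)/def2-SVP. The other levels are single points on those structures.

Questions to keep in mind when I come back to this. How high is the barrier at the level of the geometries? What do the other two levels make of it? What does each say about the energy of the product side against the reactant side? And how much does the barrier move when the level changes?

Convention for these notes: unless something else is named, an energy here is an electronic energy at B3LYP-D3(BJ)/def2-SVP in the gas phase, and a barrier is counted from the minimum at the reactant end of the path.

Barriers, all three side by side: keeping the structures of the saddle point and of the minima on both sides as B3LYP-D3(BJ)/def2-SVP gave them, the barrier in electronic energy above the minimum at the reactant end of the path in the gas phase is 81.3 kcal/mol at B3LYP-D3(BJ)/def2-SVP, 81.9 kcal/mol at M06-2X/def2-TZVP and 84.2 kcal/mol at ωB97M-V/def2-TZVP.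

Reaction energies next, in the same order of levels. The geometry's own level yields a reaction energy in electronic energy between the minima at the two ends of the path at B3LYP-D3(BJ)/def2-SVP in the gas phase that comes to 51.3 kcal/mol. The second level has a reaction energy in electronic energy between the minima at the two ends of the path at M06-2X/def2-TZVP//B3LYP-D3(BJ)/def2-SVP in the gas phase that comes to 46.4 kcal/mol. The third level has a reaction energy in electronic energy between the minima at the two ends of the path at ωB97M-V/def2-TZVP//B3LYP-D3(BJ)/def2-SVP in the gas phase that comes to 48.7 kcal/mol.

Now the shifts of the barrier against the geometry's own level. For the second level, going from B3LYP-D3(BJ)/def2-SVP to M06-2X/def2-TZVP//B3LYP-D3(BJ)/def2-SVP, in electronic energy in the gas phase, moves the barrier, counted from the minimum at the reactant end of the path, by 0.6 kcal/mol, which counts as about the same. For the third, going from B3LYP-D3(BJ)/def2-SVP to ωB97M-V/def2-TZVP//B3LYP-D3(BJ)/def2-SVP, in electronic energy in the gas phase, raises the barrier, counted from the minimum at the reactant end of the path, by 2.9 kcal/mol.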